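In `O=[C:4]=[CH:6]/[CH:3]=[C:2](/C1OCCO1)[CH:5]=[CH2:7]>>O=[C:4]1[CH2:7][CH:5]=[C:2](C2OCCO2)[CH:3]=[CH:6]1` one bond has to be made, C4-C7, and none has to be broken. As drawn, from left to right, this step is a six-electron ring closure of a dienylketene to a cyclohexa-2,4-dienone. The reactant `[CH2:7]=[CH:5]/[C:2](=[CH:3]\[CH:6]=[C:4]=O)C1OCCO1` is an open chain of six carbons with the ketene at one end and a methylene carbon at the other. The ketene carbon C4 bears the oxygen and is double-bonded to C6, which carries one hydrogen and is singly bonded to C3. C3 also carries one hydrogen and is double-bonded to C2. C2 bears the vinyl group C5-C7, which ends in the methylene carbon C7, and a five-membered ring with two oxygen atoms, attached through the carbon that lies between them. As C4-C7 forms, C4-C6 drops to a single bond, C6-C3 rises to a double bond, C3-C2 drops to a single bond, C2-C5 rises to a double bond, and C5-C7 drops to a single bond. The product `O=[C:4]1[CH:6]=[CH:3][C:2](C2OCCO2)=[CH:5][CH2:7]1` has a new six-membered carbocycle, in which C4 is a ketone carbon bonded to C6 and C7, and C7 is a ring methylene group. Barriers from the reactant at its lowest located minimum, in electronic energy, in the gas phase, on geometries optimised at B3LYP-D3(BJ)/def2-SVP. From M06-2X/def2-TZVP to ωB97M-V/def2-TZVP this step's barrier goes from 14.2 kcal/mol to 13.3 kcal/mol: by -0.9 kcal/mol. Of its class 115 steps are computed alike: for them that move has a median of -0.7 kcal/mol, and eight of ten lie between -1.1 kcal/mol and -0.4 kcal/mol: this step lies inside that span. The barrier at ωB97M-V/def2-TZVP of a next step computed alike is estimated by its barrier at M06-2X/def2-TZVP with the class's median added, give or take 0.4 kcal/mol: the sum lay that near in eight of ten or more of the steps counted. Taken as it is, this step's barrier at M06-2X/def2-TZVP misses the one at ωB97M-V/def2-TZVP by 0.9 kcal/mol; once the median is added the distance is 0.2 kcal/mol (the sum: 13.5 kcal/mol): within the allowance. The 115 steps counted include this step.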